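Which bonds change in the step `[Cl:1][C:9][Cl:2].CCOC(=O)[CH:5]=[C:7](C)C>>CCOC(=O)[C@H:5]1[C@@:9]([Cl:1])([Cl:2])[C:7]1(C)C`, and how high is its barrier?

Two bonds form, C9-C5 and C9-C7, and no bond breaks; C5-C7 drops to a single bond. On the left, C9 carries Cl1 and Cl2 and nothing else, so it has two bonds as drawn and no formal charge. The second reactant is an ethyl ester whose carbonyl carbon is joined to C5. C5 bears one hydrogen and is double-bonded to C7, and C7 bears two methyl groups.

On the right, C9 keeps Cl1 and Cl2 and is bonded to C5 and to C7, which brings it to four bonds. C5 and C7 stay joined to each other, so C5, C7 and C9 make a three-membered ring. C5 still bears its hydrogen and the ester group, and C7 still bears both methyl groups. The ester group, from its carbonyl carbon to the ethyl group, is the same on both sides, and no atom is lost: two molecules give one. C7 bears two methyl groups and C9 two chlorines, so C5 is the one stereocentre as drawn. The change is confined to three carbons: C9 gains a bond to each end of C5-C7 in the same step. At the saddle point of this step, the ester carbonyl group is s-cis to the reacting C5-C7 double bond.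

No structure was relaxed in a solvent: each number there rests on single points at the gas-phase geometries and is set against the gas phase; energies are electronic, at B3LYP-D3(BJ)/def2-SVP, the barrier counted from the complex of the two partners; 0.5 kcal/mol or less counts as about the same. In the calculation, the addition of C9 across C5-C7 has a barrier of 2.2 kcal/mol in the gas phase. For acetonitrile, the conductor-like model raises the barrier by 0.2 kcal/mol; SMD lowers it by 0.4 kcal/mol: both count as about the same as in the gas phase. For toluene, the conductor-like model raises the barrier by 0.1 kcal/mol; SMD lowers it by 0.5 kcal/mol: both count as about the same as in the gas phase. Acetonitrile and toluene leave the barrier about where the other does, 0.1 kcal/mol apart, both in the conductor-like model.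

The charges are IAO charges. The labelled atoms are C9 with its two chlorines Cl1 and Cl2, and C5 and C7 of the double bond as drawn; at them C9-C5 and C9-C7 form, and C5-C7 drops to a single bond. The labelled atoms bear about as much charge, whatever its sign, at the transition state as at the reactant end of the path. In every 100 steps computed alike whose labelled atoms bear about as much charge, signs aside, at the transition state, acetonitrile in the conductor-like model lowers the barrier in 47, raises it in 18 and leaves it about the same in 35: this step belongs to the 35 with about the same barrier; in SMD acetonitrile leaves this step's barrier about the same.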